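The question is how high the barrier of this step stands, and which numbers can carry that name. The reaction as drawn is `CCC[C:9]1([S@@:8](C)=[O:3])CC[CH2:2]1>>CCC[C:9]1=[CH:2]CC1.C[S:8][OH:3]`. Its reactant has a four-membered ring, with a propyl chain and a sulfinyl group on one and the same ring carbon. That carbon is C9, and S8 on it carries a methyl group and the oxygen O3. C2 is the ring neighbour of C9 and bears H2. The new bond is H2-O3; H2-C2 breaks, C9-S8 breaks, S8-O3 drops to a single bond, and C2-C9 rises to a double bond.

The step drawn here, read from left to right, is a sulfoxide syn elimination.

From these structures the forecaster reasoned that the C9-S8 bond would be weak on a quaternary carbon. It reasoned that a double bond with three substituents should also help the barrier. The forecaster thought the ring should bring C2 and the sulfinyl group into position cheaply. It expected the double bond inside the ring to push part of its cost onto the transition state. The forecaster concluded that the barrier would lie somewhat below that of a simple secondary sulfoxide. For the energy of the whole step, the forecaster argued that giving up a carbon-hydrogen bond and a weak carbon-sulfur bond for an oxygen-hydrogen bond and a carbon-carbon pi bond would roughly balance. It expected the double bond inside the ring to tip the products uphill of the reactant.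

Unless the sentence names something else, read every energy as electronic energy at ωB97M-V/def2-TZVP on geometries from B3LYP-D3(BJ)/def2-SVP in the gas phase and every barrier as measured from the reactant at its lowest located minimum. The calculation finds a barrier of 39.7 kcal/mol at ωB97M-V/def2-TZVP//B3LYP-D3(BJ)/def2-SVP in the gas phase, in electronic energy, above the reactant at its lowest located minimum. The blind forecast of 27.0 kcal/mol for the barrier in electronic energy above the reactant at its lowest located minimum at ωB97M-V/def2-TZVP//B3LYP-D3(BJ)/def2-SVP in the gas phase turned out 12.7 kcal/mol too low.

The same saddle point carries other numbers in other kinds of energy. The first correction gives a barrier of 35.4 kcal/mol at ωB97M-V/def2-TZVP//B3LYP-D3(BJ)/def2-SVP in the gas phase, in electronic energy with zero-point energy, above the reactant at its lowest located minimum. The enthalpy of activation is the enthalpy difference between the transition state and the reactant: electronic energy plus zero-point energy, thermal energy and the pressure-volume term. Enthalpy comes next, with a barrier of 35.4 kcal/mol at ωB97M-V/def2-TZVP//B3LYP-D3(BJ)/def2-SVP in the gas phase, in enthalpy, above the reactant at its lowest located minimum. Free energy then brings a barrier of 35.0 kcal/mol at ωB97M-V/def2-TZVP//B3LYP-D3(BJ)/def2-SVP in the gas phase, in free energy (harmonic, 1 atm), above the reactant at its lowest located minimum. The other standard state gives a barrier of 35.0 kcal/mol at ωB97M-V/def2-TZVP//B3LYP-D3(BJ)/def2-SVP in the gas phase, in free energy (harmonic, 1 M), above the reactant at its lowest located minimum. The treatment of low modes gives a barrier of 35.1 kcal/mol at ωB97M-V/def2-TZVP//B3LYP-D3(BJ)/def2-SVP in the gas phase, in free energy (low modes after Grimme, 1 atm), above the reactant at its lowest located minimum. With its other standard state, the step shows a barrier of 35.1 kcal/mol at ωB97M-V/def2-TZVP//B3LYP-D3(BJ)/def2-SVP in the gas phase, in free energy (low modes after Grimme, 1 M), above the reactant at its lowest located minimum.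

The level of theory is the next thing to vary. Across the levels, the barrier in electronic energy above the reactant at its lowest located minimum in the gas phase, always with the saddle point and the minima on both sides as optimised at B3LYP-D3(BJ)/def2-SVP, comes to 26.8 kcal/mol at B3LYP-D3(BJ)/def2-SVP, 30.4 kcal/mol at B3LYP-D3(BJ)/6-31G(d), 35.3 kcal/mol at M06-2X/6-31G(d), 38.5 kcal/mol at M06-2X/def2-TZVP and 39.7 kcal/mol at ωB97M-V/def2-TZVP. Against the level that gave the geometries, in electronic energy in the gas phase, the change from B3LYP-D3(BJ)/def2-SVP to B3LYP-D3(BJ)/6-31G(d)//B3LYP-D3(BJ)/def2-SVP raises the barrier, counted from the reactant at its lowest located minimum, by 3.6 kcal/mol. On the same comparison, in electronic energy in the gas phase, the change from B3LYP-D3(BJ)/def2-SVP to M06-2X/6-31G(d)//B3LYP-D3(BJ)/def2-SVP raises the barrier, counted from the reactant at its lowest located minimum, by 8.5 kcal/mol. Finally, in electronic energy in the gas phase, the change from B3LYP-D3(BJ)/def2-SVP to M06-2X/def2-TZVP//B3LYP-D3(BJ)/def2-SVP raises the barrier, counted from the reactant at its lowest located minimum, by 11.7 kcal/mol.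

The step ends with a 12.9 kcal/mol reaction energy at ωB97M-V/def2-TZVP//B3LYP-D3(BJ)/def2-SVP in the gas phase, in electronic energy, between the minima at the two ends of the path. The same path shows a 4.1 kcal/mol reaction energy at B3LYP-D3(BJ)/def2-SVP in the gas phase, in electronic energy, between the minima at the two ends of the path. Separation brings a 23.0 kcal/mol reaction energy at ωB97M-V/def2-TZVP//B3LYP-D3(BJ)/def2-SVP in the gas phase, in electronic energy, between the separate, relaxed molecules of the two sides. The blind forecast of 8.0 kcal/mol for the reaction energy in electronic energy between the separate, relaxed molecules of the two sides at ωB97M-V/def2-TZVP//B3LYP-D3(BJ)/def2-SVP in the gas phase turned out 15.0 kcal/mol too low.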